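The step is drawn as `C/[CH:4]=[CH:5]/[CH:9]=[O:8].C1C[CH:1]=[CH:7]1>>C[C@@H:4]1[CH:5]=[CH:9][O:8][C@H:1]2CC[C@@H:7]12`. On the left, C4 carries a methyl group and is doubly bonded to C5; C5 is joined through a single bond to C9, the carbon of the aldehyde group, and C9 is doubly bonded to O8. In the second molecule, C1 and C7 are the two alkene carbons of a four-membered ring, each bearing one hydrogen and one ring methylene group. The step drawn here, read from left to right, is a hetero-Diels-Alder reaction of a heterodiene with an alkene.

Two bonds form, C4-C7 and O8-C1. C5-C9 rises to a double bond, while C4-C5, C9-O8 and C7-C1 each drop to a single bond. The drawn product therefore holds a six-membered ring containing O8, fused to the four-membered ring at C1-C7.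

The saddle point and the minima on both sides were optimised at B3LYP-D3(BJ)/def2-SVP in the gas phase. At the saddle point the reacting atoms form a ring of six atoms, and the arrangement is exo. Single points at B3LYP/def2-SVP and M06-2X/6-311+G(d,p) were then taken on these geometries. What does each of them do to the barrier, and how high is the barrier at each level?

For the energies that come next, unless something else is named, an energy here is an electronic energy at B3LYP-D3(BJ)/def2-SVP in the gas phase and a barrier is counted from the separated molecules. At B3LYP-D3(BJ)/def2-SVP, in electronic energy, the D3(BJ) dispersion term lowers the barrier, counted from the separated molecules, by 7.9 kcal/mol. The other single point changes both functional and basis set. Set against B3LYP-D3(BJ)/def2-SVP, M06-2X/6-311+G(d,p)//B3LYP-D3(BJ)/def2-SVP raises the barrier, counted from the separated molecules, by 4.5 kcal/mol; both barriers are in electronic energy in the gas phase.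

Now the barriers themselves. Keeping the structures of the saddle point and of the minima on both sides as B3LYP-D3(BJ)/def2-SVP gave them, the barrier in electronic energy above the separated molecules in the gas phase is 16.0 kcal/mol at B3LYP-D3(BJ)/def2-SVP, 23.9 kcal/mol at B3LYP/def2-SVP and 20.5 kcal/mol at M06-2X/6-311+G(d,p).

What energy separates the two sides of the step? The calculation assigns it a reaction energy that comes to -33.4 kcal/mol in electronic energy between the separate, relaxed molecules of the two sides at B3LYP-D3(BJ)/def2-SVP in the gas phase. Without the dispersion term, the step has a reaction energy that comes to -25.8 kcal/mol in electronic energy between the separate, relaxed molecules of the two sides at B3LYP/def2-SVP//B3LYP-D3(BJ)/def2-SVP in the gas phase. The remaining single point yields a reaction energy that comes to -34.5 kcal/mol in electronic energy between the separate, relaxed molecules of the two sides at M06-2X/6-311+G(d,p)//B3LYP-D3(BJ)/def2-SVP in the gas phase.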